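`C([C:9]([C@@H]1[C@@H]2[C@H](CC[C@@]3(CO3)[C@@H]1C=O)C2(C)C)=[CH2:5])=O.C[CH:2]C`

The bonds to account for are C5-C2 and C5-C9, in this reaction: `C([C:9]([C@@H]1[C@@H]2[C@H](CC[C@@]3(CO3)[C@@H]1C=O)C2(C)C)=[CH2:5])=O.C[CH:2]C>>[C@H]1(C=O)[C@@]2(CC[C@H]3[C@@H]([C@H]1[C:9]([CH2:5][CH:2](C)C)C=O)C3(C)C)CO2`. C5-C2 forms, between the methylene carbon C5 of the substrate and C2, the radical carbon of the isopropyl radical. C5-C9 becomes a single bond. As drawn, no bond breaks. As drawn, the step is an addition of a carbon radical at the unsubstituted end of an alkene that bears a carbonyl group.

Neighbours next. C5 carries two hydrogens and C9. C9 carries a formyl group and a ring carbon. C2 carries two methyl groups and one hydrogen. The ring is seven-membered, fused to a cyclopropane with two methyl groups on it, and it also holds a spiro epoxide and a second formyl group. In the product the radical centre is C9, with its formyl group beside it, and C5 has become a methylene between C9 and C2.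

Open questions now. How far apart are C5 and C2 at the transition state? How much has C5-C9 stretched there, against the alkene in the substrate? What is the barrier, and where does the step end?

For the new bond the computation finds C5-C2 measuring 2.31 Å in the transition structure and C5-C2 measuring 1.55 Å at the product end. For the alkene bond it has C5-C9 at 1.33 Å at the reactant end of the path, C5-C9 measuring 1.36 Å at the saddle point and C5-C9 measuring 1.50 Å at the product end of the path.

On to the energies: gas-phase electronic energy is meant, counted from the complex of both partners. Both geometries and energies were computed with a neural network potential, OrbMol v2. This step has a barrier that comes to 4.1 kcal/mol. Its end is given by a reaction energy that comes to -28.8 kcal/mol between the minima at either end. A single conformer and arrangement of the partners was followed, and a lower one is not ruled out. The potential approximates ωB97M-V/def2-TZVPD.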